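Read from left to right, `CC(C)(C)O[C@@H:7](C)[C:4](=O)[N:1]=[N+:5]=[N-:2]>>CC(C)(C)O[C@@H:7](C)[N:1]=[C:4]=O.[N:5]#[N:2]` has one molecule on its left side and two on its right. The molecule on the left, `CC(C)(C)O[C@@H:7](C)[C:4](=O)[N:1]=[N+:5]=[N-:2]`, ends in an azide group, the chain N1, N5 and N2, with a formal positive charge on N5 and a formal negative charge on N2. This chain stands on the carbonyl carbon C4, and C4 stands on C7, a stereocentre as drawn, which also carries a tert-butoxy oxygen, a methyl group and a hydrogen. As drawn, from left to right, this step is a Curtius rearrangement. The right side consists of the isocyanate `CC(C)(C)O[C@@H:7](C)[N:1]=[C:4]=O` and dinitrogen, `[N:5]#[N:2]`, whose two atoms are N5 and N2. The new bond on the product side is C7-N1, which joins the stereocentre directly to the nitrogen. Two bonds are gone: C7-C4, between the stereocentre and the carbonyl carbon, and N1-N5, within the azide chain. C4-N1 rises to a double bond, and C4 then stands between two double bonds, one to N1 and one to its oxygen. N5-N2 rises to a triple bond, and neither product carries a formal charge. In the two drawn structures, N1 occupies the position at C7 that C4 occupies on the left. The geometries, the harmonic frequencies and the energies all come from one level, B3LYP-D3(BJ)/def2-SVP in the gas phase; throughout this class one molecule becomes two; each reaction energy is the difference between the separate, relaxed molecules of the two sides: what the product side has, less what the reactant side has; free energies are for ideal gases at 298.15 K, each species at 1 atm. This step's reaction energy is -49.5 kcal/mol in electronic energy and -61.9 kcal/mol in free energy: a correction of -12.4 kcal/mol. The entropy term alone comes to -10.9 kcal/mol: two molecules move and turn freely where one did, and what was vibration is now free motion; zero-point energy and thermal enthalpy make up the other -1.5 kcal/mol of the correction. Leaving the class aside and counting all 8,144 computed steps in which one molecule becomes two, none larger than 24 non-hydrogen atoms, the corrections centre on a median of -15.1 kcal/mol, with four in five between -17.1 kcal/mol and -13.3 kcal/mol; so a step of no known class is estimated by its electronic reaction energy less 15.1 kcal/mol, with 2.0 kcal/mol as the margin. The margin is too narrow for some kinds of splitting, though, which take off about 18 kcal/mol. Within the class, over 224 counted steps, the correction has its median at -12.7 kcal/mol; -13.3 kcal/mol to -12.0 kcal/mol holds four of five; this step's own correction lies inside that range. For a further step of the class: take 12.7 kcal/mol off its electronic reaction energy to obtain the one in free energy; margin 0.7 kcal/mol (how far that range reaches from its median); both margins are on the correction between the two kinds of energy, neither on the level's own error. For this step the count of molecules alone leads to -64.6 kcal/mol, the calculation to -61.9 kcal/mol: a gap of 2.7 kcal/mol, outside the count's margin of 2.0 kcal/mol. The class's rule yields -49.5 kcal/mol less 12.7 kcal/mol, that is -62.2 kcal/mol, and leaves 0.3 kcal/mol to the computed -61.9 kcal/mol: inside the class's margin of 0.7 kcal/mol; on this step the class's rule is the closer of the two. B3LYP-D3(BJ)/def2-SVP puts this step's electronic reaction energy too high: on the same geometries ωB97M-V/def2-TZVP gives -59.0 kcal/mol.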